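Start with the frontier orbitals of the two molecules in this reaction: `CC[C:5]#[N+:1][CH2-:2].CN(C)C(=O)[C:8]#[N:4]>>CC[C:5]1=[N:1][CH2:2][N:4]=[C:8]1C(=O)N(C)C`. Partner A is `[CH2-:2][N+:1]#[C:5]CC`, which bears N1, C2 and C5, and partner B is `CN(C)C(=O)[C:8]#[N:4]`, which bears N4 and C8. The calculation places the HOMO of partner A at -5.3 eV at B3LYP-D3(BJ)/def2-SVP and the LUMO of partner A at -0.1 eV at B3LYP-D3(BJ)/def2-SVP. For the other molecule you get the HOMO of partner B at -7.5 eV at B3LYP-D3(BJ)/def2-SVP and the LUMO of partner B at -1.5 eV at B3LYP-D3(BJ)/def2-SVP. Which pairing of filled and empty orbital should you look at? Set the two pairings side by side: the gap from the HOMO of partner B to the LUMO of partner A at B3LYP-D3(BJ)/def2-SVP, 7.4 eV, is larger than the gap from the HOMO of partner A to the LUMO of partner B at B3LYP-D3(BJ)/def2-SVP, 3.8 eV.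

As drawn, from left to right, this step is a 1,3-dipolar cycloaddition of a nitrile ylide to a nitrile.

Now read the drawing with me. Two bonds form, C5-C8 and C2-N4. The product is a ring of five atoms. The triple bond C8-N4 of partner B is drawn as a double bond in the product, and so is the triple bond C5-N1 of partner A. What sits on the reacting atoms? You see an ethyl group on C5, the dimethylamide carbonyl on C8, and on C2 a methylene end that carries the formal negative charge. That leaves you with some open questions. How far apart are the reacting atoms at the saddle point? How much of each bond change has happened there? Which partner gives up electrons, and what does the whole step cost?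

Take the geometry. The optimised structure has C5-C8 at 2.25 Å and C2-N4 at 2.75 Å at the transition state. Compare the product, with a C5-C8 distance of 1.50 Å at the product end of the path and a C2-N4 distance of 1.45 Å.

How far has each new bond come? Charges are IAO charges and bond orders are Wiberg bond orders in the IAO basis, at B3LYP-D3(BJ)/def2-SVP. In the calculation, C5-C8 has made 24% of its change in bond order at the transition state, and C2-N4 has made 13% of its change in bond order. The bond order of C2-N4 at the transition state, 0.13, is smaller than that of C5-C8, 0.25. And the bonds already present in the partners? At the saddle point you find C8-N4 with a bond order of 2.62 at the transition state and C2-N1 with a bond order of 1.58. Where does this point lie between reactants and product? The transition state is early.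

Which partner gives electrons? Partner A has given up 0.23 e of charge at the transition state, and partner B has taken up 0.23 e of charge at the transition state.

Now for the energies. Barriers are counted from the separated molecules; unless something else is named they are given in free energy (low modes after Grimme, 1 M), in the gas phase, at B3LYP-D3(BJ)/def2-TZVP//B3LYP-D3(BJ)/def2-SVP. What does it cost to bend each partner into shape? The electronic distortion energy of partner B at B3LYP-D3(BJ)/def2-SVP in the gas phase, 8.8 kcal/mol, is larger than that of partner A, 5.2 kcal/mol. Against that cost stands an electronic interaction energy of -15.8 kcal/mol between the two distorted partners at the transition state at B3LYP-D3(BJ)/def2-SVP in the gas phase.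

How high is the barrier, then? The calculation gives a barrier in free energy (low modes after Grimme, 1 M) above the separated molecules at B3LYP-D3(BJ)/def2-TZVP//B3LYP-D3(BJ)/def2-SVP in the gas phase that comes to 13.0 kcal/mol. And where does the step end? You arrive at a -42.2 kcal/mol reaction energy in free energy (low modes after Grimme, 1 M) between the separate, relaxed molecules of the two sides at B3LYP-D3(BJ)/def2-TZVP//B3LYP-D3(BJ)/def2-SVP in the gas phase. On the same geometries the more reliable ωB97M-V/def2-TZVP gives this step a reaction energy of -51.6 kcal/mol in free energy.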